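In `C[C@@:2]1(c2ncco2)[CH2:7][C:6](=O)[O:4]1>>C[C:2](c1ncco1)=[CH2:7].O=[C:6]=[O:4]`, C2 carries a methyl group and an oxazole ring, C7 is a methylene carbon, and C6 is a carbonyl carbon. The step drawn here, read from left to right, is a loss of carbon dioxide from a beta-lactone ([2+2] cycloreversion to an alkene). The reactant `C[C@@:2]1(c2ncco2)[CH2:7][C:6](=O)[O:4]1` is a lactone whose four-membered ring holds three carbons and one oxygen. Within that ring, C2 is bonded to C7 and O4, and C6 is bonded to C7 and O4, with its carbonyl oxygen outside the ring. The oxazole ring is attached to C2 through the ring carbon that lies between its nitrogen and its oxygen. C2 is a stereocentre as drawn, its four different partners being the methyl carbon, the oxazole carbon, C7 and O4. The product side holds two separate molecules. One, `[CH2:7]=[C:2](C)c1ncco1`, is an oxazole bearing an isopropenyl group, with C2 as the inner alkene carbon and C7 as the methylene end. The other, `O=[C:6]=[O:4]`, is carbon dioxide, made up of C6, O4 and the carbonyl oxygen of the reactant. Two bonds break: C7-C6 and C2-O4. C7-C2 rises to a double bond, and O4-C6 rises to a double bond. In the alkene, C2 has three partners and is no stereocentre. The two levels differ in how the energy is computed, not in the structures: the geometries are those of B3LYP-D3(BJ)/def2-SVP; reaction energies are differences between the separate, relaxed molecules of the two sides; the energies are electronic, in the gas phase. From B3LYP-D3(BJ)/def2-SVP to ωB97M-V/def2-TZVP this step's reaction energy goes from -13.0 kcal/mol to -10.9 kcal/mol, a shift of +2.1 kcal/mol. Over 172 counted steps of this class, the median shift is +1.2 kcal/mol and eight of ten fall between +0.3 kcal/mol and +1.7 kcal/mol; this step, one of those counted, lies over that span. Given a further step of the class, the estimate of the reaction energy at ωB97M-V/def2-TZVP is the value at B3LYP-D3(BJ)/def2-SVP plus 1.2 kcal/mol, allowing 0.9 kcal/mol (how far that span reaches from its median); the margin is on the shift between the two levels alone, not on how accurate either level is. Worked on this step, -13.0 kcal/mol plus 1.2 kcal/mol makes -11.8 kcal/mol; at ωB97M-V/def2-TZVP the calculation gives -10.9 kcal/mol; the two values lie 0.9 kcal/mol apart, inside the margin; a step beyond the span's end nearer the median can still lie inside the margin, which is the span's longer side.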